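Both members share one skeleton, and the reaction of the amino member is `C[C:4](=[N:8]/N)/[C:1](C)=[CH:3]/O>>C[C:4]1=[C:1](C)[CH:3](O)[N:8]1N`. A chain of four reacting atoms runs from N8 through C4 and C1 to C3. C4 and C1 each carry a methyl group, and C3 carries a hydroxyl group and a hydrogen atom. In the ring closure the C3-N8 bond forms, C4-N8 drops to a single bond, C4-C1 rises to a double bond, and C1-C3 drops to a single bond. The product is a ring of four atoms with the hydroxyl group on its saturated carbon. The one change between the two members sits directly on N8, an atom that receives the new bond. The amino member starts from `C[C:4](=[N:8]/N)/[C:1](C)=[CH:3]/O`, with a second nitrogen attached to N8. The hydrogen member starts from `[H]/N=C(C)\C(C)=C\O`, with only a hydrogen atom at that place.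

From the structures alone, the forecaster reasoned that the lone pair of the amino group would spread into the carbon-nitrogen double bond and on along the chain toward the enol end. It reasoned that this stabilisation of the open form should be largely gone once N8 pyramidalises on the way to the ring. The reactant would then be pulled down further than the transition state. The forecaster also thought that the lone pairs on the two nitrogens and the oxygen would come into closer contact as the amino group swings past the hydroxyl group. A greater willingness of N8 to bond, lent by the neighbouring nitrogen, was expected to count for little. The forecaster therefore expected the hydrogen member to have the lower barrier, by a narrow margin.

For all that follows, energies are given in electronic energy at ωB97M-V/def2-TZVP//B3LYP-D3(BJ)/def2-SVP in the gas phase, unless something else is named, and a barrier is counted from the minimum at the reactant end of the path. On the order of the two barriers, the blind forecast that the hydrogen member would have the lower barrier holds: the barrier in electronic energy above the minimum at the reactant end of the path at ωB97M-V/def2-TZVP//B3LYP-D3(BJ)/def2-SVP in the gas phase for the amino member, 54.5 kcal/mol, is higher than that for the hydrogen member, 44.1 kcal/mol. In the calculation the barrier in electronic energy above the minimum at the reactant end of the path at ωB97M-V/def2-TZVP//B3LYP-D3(BJ)/def2-SVP in the gas phase of the amino member lies 10.4 kcal/mol above that of the hydrogen member. The blind forecast of 2.0 kcal/mol for the gap by which the hydrogen member would lie below the other, both barriers taken in electronic energy above the minimum at the reactant end of the path at ωB97M-V/def2-TZVP//B3LYP-D3(BJ)/def2-SVP in the gas phase, came out 8.4 kcal/mol too small.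

The bond to ask about next is C3-N8, the one that ends on the changed atom. In the optimised saddle points, C3-N8 at the transition state of the amino member, 2.13 Å, is longer than that bond at the transition state of the hydrogen member, 2.08 Å. As to the place along the path, the transition state is central in both members. At the far end of the step, the reaction energy in electronic energy between the minima at the two ends of the path at ωB97M-V/def2-TZVP//B3LYP-D3(BJ)/def2-SVP in the gas phase for the hydrogen member, 14.8 kcal/mol, and that for the amino member, 15.1 kcal/mol, are about the same. With the method of the geometries themselves, the amino member has a barrier for the amino member of 55.7 kcal/mol in electronic energy above the minimum at the reactant end of the path at B3LYP-D3(BJ)/def2-SVP in the gas phase. The hydrogen member comes to a barrier for the hydrogen member of 43.7 kcal/mol in electronic energy above the minimum at the reactant end of the path at B3LYP-D3(BJ)/def2-SVP in the gas phase.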